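`C/[CH:3]=[CH:9]/[CH:7]=[CH2:4].O=[N+]([O-])[CH:2]=[CH2:5]>>C[C@H:3]1[CH:9]=[CH:7][CH2:4][C@@H:2]([N+](=O)[O-])[CH2:5]1`

`N#C/[CH:3]=[CH:9]/[CH:7]=[CH2:4].O=[N+]([O-])[CH:2]=[CH2:5]>>N#C[C@@H:3]1[CH:9]=[CH:7][CH2:4][C@H:2]([N+](=O)[O-])[CH2:5]1`

The pair shown is made of two reactions of a single class: each time, from left to right as drawn, a Diels-Alder reaction.

The single change between the two reactions is the group on C3: a methyl group in the methyl member, a cyano group in the cyano member. On the left-hand side of each reaction stand two separate molecules. One is an open chain of four carbons, C3, C9, C7 and C4, with double bonds at C9-C3 and C4-C7; the other is nitroethene, whose double bond joins C2, the carbon with the nitro group, to the methylene end C5. On the right-hand side stands one molecule, a six-membered ring of C3, C9, C7, C4, C2 and C5. The right-hand side has two bonds that the left-hand side has not: C4-C2 forms and C3-C5 forms. C7-C9 rises to a double bond, the one double bond of the ring. C4-C7, C9-C3 and C2-C5 each drops to a single bond. No pair of atoms bonded on the left-hand side is unbonded on the right-hand side. On both sides the changed group sits directly on C3, an atom whose bonds change: on the left at the end of the chain, on the right on a ring carbon bonded to C9 and C5. C5 lies between C3 and the nitro-bearing C2 in the ring.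

The reaction energies compared are electronic ones, for the gas phase; either member's reaction energy is a difference between the separate, relaxed molecules of the two sides: right-hand side less left-hand side; structures are not part of the comparison: reactants and products are those optimised at B3LYP-D3(BJ)/def2-SVP for both levels; lower means more negative or less positive, and a lower member is named only where the two differ by more than 1.0 kcal/mol.

The methyl member has a reaction energy of -48.0 kcal/mol at M06-2X/def2-TZVP, the cyano member one of -44.3 kcal/mol, so that the methyl member lies 3.7 kcal/mol lower.

At ωB97M-V/def2-TZVP the methyl member shows a reaction energy of -49.7 kcal/mol, the cyano member one of -46.5 kcal/mol: the methyl member is lower in reaction energy by 3.2 kcal/mol.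

On paper, the cyano member's reaction forwards and the methyl member's backwards add up to an exchange, whose energy is the cyano member's reaction energy less the methyl member's.

Putting ωB97M-V/def2-TZVP in place of M06-2X/def2-TZVP shifts the methyl member's reaction energy by -1.7 kcal/mol and the cyano member's by -2.2 kcal/mol; the difference was +3.7 kcal/mol and becomes +3.2 kcal/mol: a change of 0.5 kcal/mol.

From 4,235 reactions of this class 4,009 pairs were formed and counted: by size, reaction energies shift by 2.5 kcal/mol in the median and differences change by 0.2 kcal/mol; eight in ten differences change by no more than 0.4 kcal/mol; 2,402 pairs can be ranked at M06-2X/def2-TZVP, and at ωB97M-V/def2-TZVP the ranking is unchanged in 2,297, reversed in none and lost, as too close, in 105; this pair was itself counted for the class.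

Looking ahead to the next pair of this class, estimate the difference at ωB97M-V/def2-TZVP by the one at M06-2X/def2-TZVP; eight times out of ten the two lie within 0.4 kcal/mol; of the 2,402 ranked pairs the ranking survives in 2,297; for a single reaction energy the median shift is 2.5 kcal/mol: at least twice a difference's 0.2 kcal/mol; the counts compare one setting with the other and give no verdict on either level.

For this pair the rule is off by 0.5 kcal/mol, a miss outside the 0.4 kcal/mol that covers eight pairs in ten; the ranking is the same both times: the methyl member lies lower at M06-2X/def2-TZVP and at ωB97M-V/def2-TZVP.

How often such an estimate holds was counted on some computed cases of the class; for further cases it may hold less often.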